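A: Bonds first, in `CC[N+:6](=[CH2:7])[C-:4](C#N)[C:8](COC(C)=O)=[O:9]>>CC[N:6]1[CH2:7][O:9][C:8](COC(C)=O)=[C:4]1C#N`: C7-O9 has to be made, and as drawn no bond has to be broken.

B: Then where else does the drawing change?

A: N6-C7 drops to a single bond. C8-O9 drops to a single bond too. C4-C8 rises to a double bond. The formal plus on N6 and the formal minus on C4 are both gone on the right-hand side, and the drawn product carries a five-membered ring of N6, C7, O9, C8 and C4. The cyano group stays on C4, the acetoxymethyl group on C8 and the ethyl group on N6.

B: What do we call the step?

A: The step drawn here, read from left to right, is a ring closure of an acyl azomethine ylide to a 4-oxazoline.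

B: Where was the geometry found?

A: The saddle point and the minima on both sides were optimised at B3LYP-D3(BJ)/def2-SVP. Every other level here is a single point on those structures.

B: Then the questions are plain. How high is the barrier at each level? What is the reaction energy at each? And how far does each barrier differ from the one at the level of the optimisation?

A: For what comes, the level is B3LYP-D3(BJ)/def2-SVP in the gas phase, the energies are given in electronic energy and a barrier is counted from the reactant at its lowest located minimum, unless something else is named. On those structures the calculation arrives at a barrier of 6.3 kcal/mol at B3LYP-D3(BJ)/def2-SVP in the gas phase, in electronic energy, above the reactant at its lowest located minimum.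

B: Keep the name of the method and change the basis set: what then?

A: That step brings a barrier of 5.6 kcal/mol at B3LYP-D3(BJ)/6-31G(d)//B3LYP-D3(BJ)/def2-SVP in the gas phase, in electronic energy, above the reactant at its lowest located minimum.

B: Now a second method, with both of its basis sets.

A: One of them gives a barrier of 6.7 kcal/mol at M06-2X/6-31G(d)//B3LYP-D3(BJ)/def2-SVP in the gas phase, in electronic energy, above the reactant at its lowest located minimum. The other yields a barrier of 7.3 kcal/mol at M06-2X/6-311+G(d,p)//B3LYP-D3(BJ)/def2-SVP in the gas phase, in electronic energy, above the reactant at its lowest located minimum.

B: And the third method?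

A: Here one basis set gives a barrier of 5.7 kcal/mol at ωB97X-D/6-311+G(d,p)//B3LYP-D3(BJ)/def2-SVP in the gas phase, in electronic energy, above the reactant at its lowest located minimum. The other yields a barrier of 5.8 kcal/mol at ωB97X-D/def2-TZVP//B3LYP-D3(BJ)/def2-SVP in the gas phase, in electronic energy, above the reactant at its lowest located minimum.

B: Now the reaction energies, with the levels in that same order.

A: At the level of the optimisation, the step has a -3.7 kcal/mol reaction energy at B3LYP-D3(BJ)/def2-SVP in the gas phase, in electronic energy, between the reactant and the product, each at its lowest located minimum. Its partner basis set gives a -5.1 kcal/mol reaction energy at B3LYP-D3(BJ)/6-31G(d)//B3LYP-D3(BJ)/def2-SVP in the gas phase, in electronic energy, between the reactant and the product, each at its lowest located minimum. The second method opens with a -10.0 kcal/mol reaction energy at M06-2X/6-31G(d)//B3LYP-D3(BJ)/def2-SVP in the gas phase, in electronic energy, between the reactant and the product, each at its lowest located minimum. Its other basis set yields a -8.0 kcal/mol reaction energy at M06-2X/6-311+G(d,p)//B3LYP-D3(BJ)/def2-SVP in the gas phase, in electronic energy, between the reactant and the product, each at its lowest located minimum. The third method opens with a -7.7 kcal/mol reaction energy at ωB97X-D/6-311+G(d,p)//B3LYP-D3(BJ)/def2-SVP in the gas phase, in electronic energy, between the reactant and the product, each at its lowest located minimum. Its other basis set yields a -8.2 kcal/mol reaction energy at ωB97X-D/def2-TZVP//B3LYP-D3(BJ)/def2-SVP in the gas phase, in electronic energy, between the reactant and the product, each at its lowest located minimum.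

B: Back to the barrier, then, for the shifts against the level of the optimisation. Begin with the level that keeps the name of the method.

A: In electronic energy in the gas phase, the change from B3LYP-D3(BJ)/def2-SVP to B3LYP-D3(BJ)/6-31G(d)//B3LYP-D3(BJ)/def2-SVP moves the barrier, counted from the reactant at its lowest located minimum, by 0.7 kcal/mol: the two values count as about the same.

B: And the second method?

A: Taking its basis sets in the order used before, in electronic energy in the gas phase, the change from B3LYP-D3(BJ)/def2-SVP to M06-2X/6-31G(d)//B3LYP-D3(BJ)/def2-SVP moves the barrier, counted from the reactant at its lowest located minimum, by 0.4 kcal/mol: the two values count as about the same. For its other basis set, in electronic energy in the gas phase, the change from B3LYP-D3(BJ)/def2-SVP to M06-2X/6-311+G(d,p)//B3LYP-D3(BJ)/def2-SVP moves the barrier, counted from the reactant at its lowest located minimum, by 1.0 kcal/mol: the two values count as about the same.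

B: That leaves the third method.

A: In electronic energy in the gas phase, the change from B3LYP-D3(BJ)/def2-SVP to ωB97X-D/6-311+G(d,p)//B3LYP-D3(BJ)/def2-SVP moves the barrier, counted from the reactant at its lowest located minimum, by 0.6 kcal/mol: the two values count as about the same. Finally, in electronic energy in the gas phase, the change from B3LYP-D3(BJ)/def2-SVP to ωB97X-D/def2-TZVP//B3LYP-D3(BJ)/def2-SVP moves the barrier, counted from the reactant at its lowest located minimum, by 0.5 kcal/mol: the two values count as about the same.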